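In `CO/[CH:5]=[CH:7]/[CH:4]=[CH:8]/CCC[CH:6]=[CH2:9]>>CO[C@@H:5]1[CH2:9][C@@H:6]2CCC[C@@H:8]2[CH:4]=[CH:7]1`, the bonds to be made are C8-C6 and C5-C9. As drawn, from left to right, this step is an intramolecular Diels-Alder reaction.

What else has to change? No bond is drawn as breaking outright. C6-C9 drops to a single bond, C8-C4 drops to a single bond, C7-C5 drops to a single bond, and C4-C7 rises to a double bond. In the reactant, three methylene groups link C8 to C6. The product as drawn holds a six-membered ring that carries the methoxy group and is fused to a five-membered ring.

Which structures do the energies belong to? The saddle point and the minima on both sides were optimised at B3LYP-D3(BJ)/def2-SVP, and at the saddle point the ring fusion is cis. Each other level named below is a single point on those geometries.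

How high is the saddle point at the level of the geometries, and where does the product lie? The setting, unless another is named: electronic energy, B3LYP-D3(BJ)/def2-SVP, the gas phase, with a barrier measured from the reactant at its lowest located minimum. The calculation finds a barrier that comes to 23.8 kcal/mol above the reactant at its lowest located minimum, in electronic energy at B3LYP-D3(BJ)/def2-SVP in the gas phase. The two ends of the step are separated by a -28.5 kcal/mol reaction energy between the reactant and the product, each at its lowest located minimum, in electronic energy at B3LYP-D3(BJ)/def2-SVP in the gas phase.

What does B3LYP/6-31G(d) give for these structures? For the climb, it gives a barrier that comes to 30.7 kcal/mol above the reactant at its lowest located minimum, in electronic energy at B3LYP/6-31G(d)//B3LYP-D3(BJ)/def2-SVP in the gas phase. The step ends with a -24.2 kcal/mol reaction energy between the reactant and the product, each at its lowest located minimum, in electronic energy at B3LYP/6-31G(d)//B3LYP-D3(BJ)/def2-SVP in the gas phase. From B3LYP-D3(BJ)/def2-SVP to B3LYP/6-31G(d)//B3LYP-D3(BJ)/def2-SVP the barrier, counted from the reactant at its lowest located minimum, rises by 6.9 kcal/mol; both barriers are in electronic energy in the gas phase.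

Next comes M06-2X/6-311+G(d,p). What does this basis set give? The climb comes out as a barrier that comes to 26.6 kcal/mol above the reactant at its lowest located minimum, in electronic energy at M06-2X/6-311+G(d,p)//B3LYP-D3(BJ)/def2-SVP in the gas phase. For the two ends, the result is a -31.8 kcal/mol reaction energy between the reactant and the product, each at its lowest located minimum, in electronic energy at M06-2X/6-311+G(d,p)//B3LYP-D3(BJ)/def2-SVP in the gas phase. From B3LYP-D3(BJ)/def2-SVP to M06-2X/6-311+G(d,p)//B3LYP-D3(BJ)/def2-SVP the barrier, counted from the reactant at its lowest located minimum, rises by 2.8 kcal/mol; both barriers are in electronic energy in the gas phase.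

And with the other basis set, at M06-2X/def2-TZVP? Here the climb comes out as a barrier that comes to 28.0 kcal/mol above the reactant at its lowest located minimum, in electronic energy at M06-2X/def2-TZVP//B3LYP-D3(BJ)/def2-SVP in the gas phase. The two ends are separated by a -29.6 kcal/mol reaction energy between the reactant and the product, each at its lowest located minimum, in electronic energy at M06-2X/def2-TZVP//B3LYP-D3(BJ)/def2-SVP in the gas phase. From B3LYP-D3(BJ)/def2-SVP to M06-2X/def2-TZVP//B3LYP-D3(BJ)/def2-SVP the barrier, counted from the reactant at its lowest located minimum, rises by 4.2 kcal/mol; both barriers are in electronic energy in the gas phase.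

One further functional remains, ωB97X-D/def2-TZVP. What does it give for the saddle point and the product? The calculation has a barrier that comes to 30.0 kcal/mol above the reactant at its lowest located minimum, in electronic energy at ωB97X-D/def2-TZVP//B3LYP-D3(BJ)/def2-SVP in the gas phase. The step closes with a -31.8 kcal/mol reaction energy between the reactant and the product, each at its lowest located minimum, in electronic energy at ωB97X-D/def2-TZVP//B3LYP-D3(BJ)/def2-SVP in the gas phase. From B3LYP-D3(BJ)/def2-SVP to ωB97X-D/def2-TZVP//B3LYP-D3(BJ)/def2-SVP the barrier, counted from the reactant at its lowest located minimum, rises by 6.2 kcal/mol; both barriers are in electronic energy in the gas phase.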